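`O=C(C(F)(F)F)[C:3]1=[CH:7][CH2:5][CH2:2]1>>O=C(C(F)(F)F)[C:3]([CH:7]=[CH2:5])=[CH2:2]`

`Clc1ccc([C:3]2=[CH:7][CH2:5][CH2:2]2)cc1>>Clc1ccc([C:3]([CH:7]=[CH2:5])=[CH2:2])cc1`

One class holds both reactions shown: taken from left to right as drawn, either one is an electrocyclic ring opening of a cyclobutene.

The trifluoroacetyl member and the 4-chlorophenyl member both start from a four-membered carbon ring of C3, C7, C5 and C2, in which C3 and C7 are joined by a double bond and C5 and C2 are methylene carbons. Both end as an open chain, a diene with methylene ends at C2 and C5. The C5-C2 bond breaks, and with it the ring is gone. C7-C3 drops to a single bond. C5-C7 rises to a double bond. C3-C2 rises to a double bond. The one group that is changed stands on C3 on each side of each reaction, and C3 is an atom whose bonds change: C7-C3 and C3-C2 both end on it. In the trifluoroacetyl member, the carbonyl carbon of the trifluoroacetyl group is bonded to C3. In the 4-chlorophenyl member, a carbon of the benzene ring is bonded to C3, and the chlorine stands on the ring position opposite that carbon.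

A difference of 1.0 kcal/mol or less is too close to call; above that, the lower reaction energy is the more negative or less positive one; neither the level nor the medium changes: each number is a reaction energy at B3LYP-D3(BJ)/def2-SVP in the gas phase; the same structures, optimised at B3LYP-D3(BJ)/def2-SVP, are used for both kinds of energy, and the harmonic frequencies come from that level; either member's reaction energy is a difference between the reactant and the product, each at its lowest located minimum: right-hand side less left-hand side; the conditions behind a free energy are an ideal gas at 1 atm for each molecule, and 298.15 K. The trifluoroacetyl member has a reaction energy of -4.3 kcal/mol in electronic energy, the 4-chlorophenyl member one of -5.9 kcal/mol; the 4-chlorophenyl member's reaction energy is the lower of the two, by 1.6 kcal/mol. In free energy the reaction energy of the trifluoroacetyl member is -4.9 kcal/mol and that of the 4-chlorophenyl member -6.9 kcal/mol, so that the 4-chlorophenyl member lies 2.0 kcal/mol lower. Run the 4-chlorophenyl member's reaction forwards and the trifluoroacetyl member's backwards, on paper: the energy of that exchange is the 4-chlorophenyl member's reaction energy less the trifluoroacetyl member's. From electronic energy to free energy, -0.6 kcal/mol is the shift of the trifluoroacetyl member's reaction energy and -1.0 kcal/mol that of the 4-chlorophenyl member's; the difference reads -1.6 kcal/mol in electronic energy and -2.0 kcal/mol in free energy and so changes by 0.4 kcal/mol. From 120 reactions of this class 177 pairs were formed and counted: the median shift of a reaction energy is 1.2 kcal/mol in size, the median change of a difference 0.4 kcal/mol; eight in ten differences change by 0.7 kcal/mol or less; of 114 pairs with a lower member in electronic energy, that member is still the lower in free energy in 108, the other one in none, and the call is too close in 6; the pairs counted for the class include this pair. In the case of one more pair from this class, carry the difference in electronic energy over unchanged; eight times out of ten the difference in free energy lies within 0.7 kcal/mol of that; the ranking is kept in 108 of 114 ranked pairs; single reaction energies are shifted at least twice as much, 1.2 kcal/mol against 0.4 kcal/mol in the median; the 0.7 kcal/mol reflects how the differences scatter, not how accurate the harmonic treatment is. This pair's own difference changes by 0.4 kcal/mol between the two settings, within the rule's 0.7 kcal/mol; the ranking is the same both times: the 4-chlorophenyl member lies lower in electronic energy and in free energy.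

How often such an estimate holds was counted on some computed cases of the class; for further cases it may hold less often.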